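`FC(F)[CH2:3][OH:5].C1CC1[CH:6]=[O:1]`

Two substituents stand out in the structures as drawn. A difluoromethyl group sits on C3, the carbon that also bears H3 and the hydroxyl oxygen O5, and O5 carries H5. A cyclopropyl group sits on C6, the carbonyl carbon double-bonded to O1. The reaction reads `FC(F)[CH2:3][OH:5].C1CC1[CH:6]=[O:1]>>FC(F)[CH:3]=[O:5].C1CC1[CH2:6][OH:1]`. As drawn, from left to right, this step is an uncatalysed transfer of two hydrogens from an alcohol to a carbonyl group. Comparing the two sides, H3 moves from C3 to C6, and H5 moves from O5 to O1. H3-C3 and O5-H5 break, H3-C6 and H5-O1 form, C3-O5 rises to a double bond and C6-O1 drops to a single bond.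

The forecaster reasoned that a transfer with no metal or acid to polarize the carbonyl would sit above ionic or catalysed versions. It reasoned that the fluorines would drain density from C3 and make H3 less willing to leave. The cyclopropyl group on C6 was thought to give the carbonyl only mild help. Both groups should push the barrier above that of two plain alkyl partners. For the reaction energy the forecaster argued that a carbonyl group next to two fluorines would be uncomfortable. The carbonyl group at C6 was thought to be an ordinary one with slight conjugation. The exchange should therefore cost energy.

For the figures from here on, unless the sentence names something else, read every energy as electronic energy at ωB97M-V/def2-TZVP on geometries from B3LYP-D3(BJ)/def2-SVP in the gas phase and every barrier as measured from the separated molecules. The calculation arrives at a 35.1 kcal/mol barrier above the separated molecules, in electronic energy at ωB97M-V/def2-TZVP//B3LYP-D3(BJ)/def2-SVP in the gas phase. As for the height of this saddle point, the blind forecast of 42.0 kcal/mol for the barrier in electronic energy above the separated molecules at ωB97M-V/def2-TZVP//B3LYP-D3(BJ)/def2-SVP in the gas phase turned out 6.9 kcal/mol too high.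

The same saddle point can be quoted in other kinds of energy. Zero-point energy brings a 32.1 kcal/mol barrier above the separated molecules, in electronic energy with zero-point energy at ωB97M-V/def2-TZVP//B3LYP-D3(BJ)/def2-SVP in the gas phase. The enthalpy counterpart is a 31.5 kcal/mol barrier above the separated molecules, in enthalpy at ωB97M-V/def2-TZVP//B3LYP-D3(BJ)/def2-SVP in the gas phase. The free energy of activation is the difference in Gibbs free energy between the saddle point and the starting molecules at a stated temperature and standard state. Its harmonic form comes to a 43.6 kcal/mol barrier above the separated molecules, in free energy (harmonic, 1 atm) at ωB97M-V/def2-TZVP//B3LYP-D3(BJ)/def2-SVP in the gas phase. The treatment of low modes after Grimme gives a 44.9 kcal/mol barrier above the separated molecules, in free energy (low modes after Grimme, 1 atm) at ωB97M-V/def2-TZVP//B3LYP-D3(BJ)/def2-SVP in the gas phase. A change of standard state in the harmonic treatment gives a 41.7 kcal/mol barrier above the separated molecules, in free energy (harmonic, 1 M) at ωB97M-V/def2-TZVP//B3LYP-D3(BJ)/def2-SVP in the gas phase. The same change in the Grimme treatment gives a 43.0 kcal/mol barrier above the separated molecules, in free energy (low modes after Grimme, 1 M) at ωB97M-V/def2-TZVP//B3LYP-D3(BJ)/def2-SVP in the gas phase.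

From where is the barrier counted? The two partners can also meet in a complex, and that complex offers a second zero. Counting from there, the calculation has a 41.6 kcal/mol barrier above the complex of the two partners, in electronic energy at ωB97M-V/def2-TZVP//B3LYP-D3(BJ)/def2-SVP in the gas phase. The free-energy count from the same zero stands at a 38.8 kcal/mol barrier above the complex of the two partners, in free energy (low modes after Grimme, 1 M) at ωB97M-V/def2-TZVP//B3LYP-D3(BJ)/def2-SVP in the gas phase.

The step leads to the two products. The path ends with a reaction energy that comes to 12.2 kcal/mol between the minima at the two ends of the path, in electronic energy at ωB97M-V/def2-TZVP//B3LYP-D3(BJ)/def2-SVP in the gas phase. The geometry level has a reaction energy that comes to 12.4 kcal/mol between the minima at the two ends of the path, in electronic energy at B3LYP-D3(BJ)/def2-SVP in the gas phase. The separate molecules show a reaction energy that comes to 10.8 kcal/mol between the separate, relaxed molecules of the two sides, in electronic energy at ωB97M-V/def2-TZVP//B3LYP-D3(BJ)/def2-SVP in the gas phase. The blind forecast of 6.0 kcal/mol for the reaction energy in electronic energy between the separate, relaxed molecules of the two sides at ωB97M-V/def2-TZVP//B3LYP-D3(BJ)/def2-SVP in the gas phase turned out 4.8 kcal/mol too low.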